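`O=[c:3]1[o:9][n:2][c:7](-[c:8]2ccc(Cc3ccccc3)nc2)[o:4]1`

One position varies in this series: the carbon of the pyridine ring that stands next to the ring nitrogen. Twelve groups are tried there: benzyl, tert-butyl, (methoxycarbonyl)methyl, acetyl(methyl)amino, phenyl, 2-chlorophenyl, 3-fluorophenyl, 4-pyridyl, isopropoxy, pentafluorophenyl, 4-fluorophenyl and 3-cyanophenyl.

What do all twelve share? Each carries, on the ring atom C8, a five-membered ring made of C7, N2, O9, C3 and O4, with a further oxygen doubly bonded to C3. The benzyl member draws it this way: `O=[c:3]1[o:9][n:2][c:7](-[c:8]2ccc(Cc3ccccc3)nc2)[o:4]1`. Its whole reaction is `O=[c:3]1[o:9][n:2][c:7](-[c:8]2ccc(Cc3ccccc3)nc2)[o:4]1>>O=[C:3]=[O:9].c1ccc(Cc2cc[c:8]([N:2]=[C:7]=[O:4])cn2)cc1`. In every member C8-N2 forms, and C8-C7, N2-O9 and C3-O4 break. C7-O4 rises to a double bond, and O9-C3 rises to a double bond. The pyridine ring thus moves from C7 to N2, the five-membered ring is lost, and C3 leaves with O9 and its other oxygen as carbon dioxide.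

Where does the varied group sit relative to these atoms? The ring carbon that carries it lies three bonds from C8 along either path round the pyridine ring, so the group touches none of the reacting atoms. The members fall into groups by the atom that makes the link. Benzyl, tert-butyl and (methoxycarbonyl)methyl link through a saturated carbon, as in `CC(C)(C)c1ccc(-c2noc(=O)o2)cn1`. Acetyl(methyl)amino links through nitrogen, in `CC(=O)N(C)c1ccc(-c2noc(=O)o2)cn1`, and isopropoxy through oxygen, in `CC(C)Oc1ccc(-c2noc(=O)o2)cn1`. The seven others link through a carbon of a second six-membered ring, as in `O=c1onc(-c2ccc(-c3c(F)c(F)c(F)c(F)c3F)nc2)o1`.

How high is the barrier to this rearrangement in each member? What follows is electronic energy at ωB97M-V/def2-TZVP on geometries from B3LYP-D3(BJ)/def2-SVP in the gas phase wherever nothing else is named, with each barrier counted from the reactant at its lowest located minimum. Computed for the twelve rings, in rising order of the barrier in electronic energy above the reactant at its lowest located minimum at ωB97M-V/def2-TZVP//B3LYP-D3(BJ)/def2-SVP in the gas phase: the isopropoxy member, 44.3 kcal/mol, and the 3-cyanophenyl member, 44.5 kcal/mol, and the tert-butyl member, 44.5 kcal/mol, and the (methoxycarbonyl)methyl member, 44.6 kcal/mol, and the 4-fluorophenyl member, 44.6 kcal/mol, and the 3-fluorophenyl member, 44.8 kcal/mol, and the 4-pyridyl member, 44.9 kcal/mol, and the phenyl member, 44.9 kcal/mol, and the 2-chlorophenyl member, 45.0 kcal/mol, and the benzyl member, 45.0 kcal/mol, and the pentafluorophenyl member, 45.0 kcal/mol, and the acetyl(methyl)amino member, 45.1 kcal/mol, about the same. The members span a range of 0.8 kcal/mol between the lowest and the highest value of the barrier in electronic energy above the reactant at its lowest located minimum at ωB97M-V/def2-TZVP//B3LYP-D3(BJ)/def2-SVP in the gas phase in the series. Beside that stands a range of 1.1 kcal/mol between the lowest and the highest value of the barrier in electronic energy above the reactant at its lowest located minimum at B3LYP-D3(BJ)/def2-SVP in the gas phase in the series.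

Does the reaction energy change from member to member along with the barrier? Each group as drawn supplies values. With oxygen at the link, the calculation gives a reaction energy of -36.0 kcal/mol in electronic energy between the separate, relaxed molecules of the two sides at ωB97M-V/def2-TZVP//B3LYP-D3(BJ)/def2-SVP in the gas phase for the isopropoxy member. With nitrogen at the link, the computed value is a reaction energy of -36.4 kcal/mol in electronic energy between the separate, relaxed molecules of the two sides at ωB97M-V/def2-TZVP//B3LYP-D3(BJ)/def2-SVP in the gas phase for the acetyl(methyl)amino member. Among the saturated carbon links stands a reaction energy of -38.0 kcal/mol in electronic energy between the separate, relaxed molecules of the two sides at ωB97M-V/def2-TZVP//B3LYP-D3(BJ)/def2-SVP in the gas phase for the tert-butyl member. A second link of that kind brings a reaction energy of -38.3 kcal/mol in electronic energy between the separate, relaxed molecules of the two sides at ωB97M-V/def2-TZVP//B3LYP-D3(BJ)/def2-SVP in the gas phase for the (methoxycarbonyl)methyl member. Among the ring links stands a reaction energy of -38.1 kcal/mol in electronic energy between the separate, relaxed molecules of the two sides at ωB97M-V/def2-TZVP//B3LYP-D3(BJ)/def2-SVP in the gas phase for the phenyl member. Another ring link brings a reaction energy of -39.2 kcal/mol in electronic energy between the separate, relaxed molecules of the two sides at ωB97M-V/def2-TZVP//B3LYP-D3(BJ)/def2-SVP in the gas phase for the pentafluorophenyl member. Across the series the barrier in electronic energy above the reactant at its lowest located minimum at ωB97M-V/def2-TZVP//B3LYP-D3(BJ)/def2-SVP in the gas phase shows no usable straight-line relation with the reaction energy in electronic energy between the separate, relaxed molecules of the two sides at ωB97M-V/def2-TZVP//B3LYP-D3(BJ)/def2-SVP in the gas phase.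

Next comes the saddle point itself. By bond order is meant the Wiberg bond order in the IAO basis, by charge the IAO charge, at B3LYP-D3(BJ)/def2-SVP. Where along the path does it stand? In the calculation, the transition state is central in all twelve members.

Which of the four bonds has come furthest there? The oxygen link offers one case. N2-O9 is further along than C8-N2 at the transition state of the isopropoxy member, and at the transition state of the isopropoxy member, C3-O4 is further along than C8-C7. At the transition state of the isopropoxy member, C8-C7 and C8-N2 are about equally far along. A ring link offers another: at the transition state of the pentafluorophenyl member, C8-C7 is less advanced than C3-O4.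

What do the distances look like in these two cases? The optimised structure with the oxygen link has lengths of 2.13 Å for C8-N2 and 1.51 Å for C8-C7 and 1.95 Å for N2-O9 and 2.06 Å for C3-O4 at the transition state of the isopropoxy member. The fluorinated ring link has lengths of 2.16 Å for C8-N2 and 1.53 Å for C8-C7 and 1.91 Å for N2-O9 and 2.19 Å for C3-O4 at the transition state of the pentafluorophenyl member.

Does C3-O4 differ in the remaining groups? For that one distance the structures have a C3-O4 distance of 2.07 Å at the transition state of the acetyl(methyl)amino member, a C3-O4 distance of 2.15 Å at the transition state of the (methoxycarbonyl)methyl member and a C3-O4 distance of 2.10 Å at the transition state of the phenyl member.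

And the charge on O9, the atom that leaves with C3? At the saddle point the members carry a charge of -0.32 e on O9 at the transition state of the isopropoxy member, a charge of -0.31 e on O9 at the transition state of the phenyl member and a charge of -0.29 e on O9 at the transition state of the pentafluorophenyl member.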